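A: Start with what the forecaster had to go on: the drawn structures, the list of bonds that change, the method and the medium. What stayed hidden was every number of the calculation. The reactant is `C[C:2](C)=[C:5](O)[C:4](=O)[C:3]#N` and the product is `C[C:2]1(C)[C:4](=O)[C:5]1(O)[C:3]#N`.

B: Read the connectivity for me.

A: In the reactant C2 carries two methyl groups and is double-bonded to C5. C5 bears the hydroxyl group and is joined to the carbonyl carbon C4, and C4 holds the cyano carbon C3. In the product C2, C4 and C5 make a three-membered ring, and the cyano group stands on C5.

B: So C4-C2 closes the ring, C5-C3 forms, and C4-C3 breaks. What did the forecaster make of that?

A: The forecaster pictured one motion in which C2 swings in to C4 while the cyano carbon passes from C4 to C5. It thought the cyano carbon could bridge C4 and C5 on its way across. The forecaster reasoned that the small ring of the product and the conjugation given up on closure should make the climb costly. It expected the product to lie above the reactant, so the transition state should look like the product. Both new bonds should therefore be far along in the forecaster's view, and it guessed a late transition state.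

B: Then geometry before energy. Where does the migrating carbon stand with respect to C5?

A: The optimised saddle point has C5-C3 measuring 1.94 Å at the transition state, against C5-C3 measuring 1.45 Å at the product end of the path. On that distance, the blind forecast of 1.95 Å for C5-C3 at the transition state is 0.01 Å longer than the calculated value and counts as a hit.

B: And the ring bond?

A: In the same structure one finds C4-C2 measuring 1.66 Å. The forecast of 2.05 Å for C4-C2 is 0.39 Å longer than the calculated value.

B: What of the bond that the cyano group is leaving?

A: The calculation starts from C4-C3 measuring 1.48 Å at the reactant end of the path and arrives at C4-C3 measuring 1.63 Å at the transition state.

B: Lengths are one gauge. How far have the bonds come in bond order?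

A: A word on terms: by bond order is meant the Wiberg bond order in the IAO basis, by charge the IAO charge, at B3LYP-D3(BJ)/def2-SVP. By that gauge, C4-C2 has covered 70% of the way to its product bond order at the transition state, and C5-C3 has covered 32% of the way to its product bond order. For the departing bond, C4-C3 has covered 34% of the way to its product bond order.

B: Is there a figure for the set as a whole?

A: Yes: the three forming and breaking bonds have made 45% of their change in bond order on average. The same analysis yields a synchronicity of 0.73 at the transition state, and the path has a single stage.

B: Which brings us to the position of the saddle point on the path.

A: The blind forecast that the transition state would be late does not hold: this is a central transition state.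

B: Now the energies. What is the convention?

A: It is this: unless something else is named, an energy here is an electronic energy at ωB97M-V/def2-TZVP on geometries from B3LYP-D3(BJ)/def2-SVP in the gas phase, and a barrier is counted from the minimum at the reactant end of the path. The two ends of the path are separated by a reaction energy of 18.3 kcal/mol in electronic energy between the minima at the two ends of the path at ωB97M-V/def2-TZVP//B3LYP-D3(BJ)/def2-SVP in the gas phase.

B: And the height of the saddle point, at the other methods too?

A: The geometry method itself returns an 85.0 kcal/mol barrier in electronic energy above the minimum at the reactant end of the path at B3LYP-D3(BJ)/def2-SVP in the gas phase. The second functional has an 83.9 kcal/mol barrier in electronic energy above the minimum at the reactant end of the path at M06-2X/def2-TZVP//B3LYP-D3(BJ)/def2-SVP in the gas phase. The reference method comes to an 83.8 kcal/mol barrier in electronic energy above the minimum at the reactant end of the path at ωB97M-V/def2-TZVP//B3LYP-D3(BJ)/def2-SVP in the gas phase.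

B: How does that sit beside the forecaster's figure?

A: As to the height, the blind forecast of 42.0 kcal/mol for the barrier in electronic energy above the minimum at the reactant end of the path at ωB97M-V/def2-TZVP//B3LYP-D3(BJ)/def2-SVP in the gas phase lies 41.8 kcal/mol under the calculated value.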